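`Cl[C:11]1=[CH:1][CH:9]=[CH:4]C1.O=C1C=CC(=O)[CH:8]=[C:10]1F`
`Cl[C:11]1=[CH:1][CH:9]=[CH:4]C1.O=C1C=C(F)C(=O)[CH:3]=[CH:7]1`

Which of the two ring double bonds of the quinone does the diene take, in which orientation, and how high is each barrier?

I start with the structures. The diene is `Cl[C:11]1=[CH:1][CH:9]=[CH:4]C1`. It carries chlorine on C11, and its other end is C4. The partner is `O=C1C=CC(=O)C(F)=C1`. It has two ring double bonds. One bears fluorine: C10 has the fluorine, C8 has a hydrogen. The other is C3-C7, with hydrogens only. C3 is bonded to the carbonyl carbon that is attached to the fluorinated carbon.

I count the options. Two double bonds. Two ways to pair the ends. Endo or exo for each. That is eight paths. In every one the reacting atoms form a ring of six atoms at the transition state, and two bonds form.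

I begin on the fluorinated side, with C11-C10 and C4-C8 as the new bonds. This is path 6, exo, written out as `Cl[C:11]1=[CH:1][CH:9]=[CH:4]C1.O=C1C=CC(=O)[CH:8]=[C:10]1F>>O=C1C=CC(=O)[C@H:8]2[C@H:4]3C[C@:11](Cl)([CH:1]=[CH:9]3)[C@@:10]12F`. How long are the two new bonds there? The saddle point has C11-C10 at 2.35 Å and C4-C8 at 2.07 Å at the transition state of path 6. Path 5 is the endo twin with the same pairing. Its saddle point has C11-C10 at 2.30 Å and C4-C8 at 2.04 Å at the transition state of path 5.

I swap the pairing. Now the new bonds are C11-C8 and C4-C10. Path 7 is endo and has C11-C8 at 2.19 Å and C4-C10 at 2.11 Å at the transition state of path 7. Before any word on progress, a convention: charges are IAO charges and bond orders are Wiberg bond orders in the IAO basis, at B3LYP-D3(BJ)/def2-SVP. With that set, at the transition state of path 7, C4-C10 and C11-C8 are about equally far along. Path 8 is the exo twin, and there C11-C8 at the transition state of path 8, 2.29 Å, is longer than C4-C10, 2.10 Å.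

Now the double bond without fluorine. Pairing one gives the new bonds C11-C7 and C4-C3. Path 1 is endo and shows C11-C7 at 2.19 Å and C4-C3 at 2.15 Å at the transition state of path 1. In addition, at the transition state of path 1, C4-C3 and C11-C7 are about equally far along. Path 2 is exo and shows C11-C7 at 2.27 Å and C4-C3 at 2.15 Å at the transition state of path 2.

Pairing two gives the new bonds C11-C3 and C4-C7. Path 3 is endo, and there C11-C3 at the transition state of path 3, 2.25 Å, is longer than C4-C7, 2.09 Å. Path 4 is exo, and there C4-C7 at the transition state of path 4, 2.09 Å, is shorter than C11-C3, 2.34 Å.

Where along the way do these saddle points sit? By the computed structures, the transition state is central in all eight paths.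

What does fluorine do to the charge of the carbon it sits on? Path 7 has a charge of 0.24 e on C10 at the transition state of path 7. Path 3 has a charge of -0.20 e on C3 at the transition state of path 3.

Geometry is done. I need energies now, and a convention for them: unless something else is named, an energy here is an electronic energy at ωB97M-V/def2-TZVP on geometries from B3LYP-D3(BJ)/def2-SVP in the gas phase, and a barrier is counted from the separated molecules.

I take the fluorinated side. Exo against endo with chlorine next to fluorine: the barrier in electronic energy above the separated molecules at ωB97M-V/def2-TZVP//B3LYP-D3(BJ)/def2-SVP in the gas phase on path 6, 14.3 kcal/mol, is higher than that on path 5, 11.4 kcal/mol. Path 7 has a barrier of 11.2 kcal/mol in electronic energy above the separated molecules at ωB97M-V/def2-TZVP//B3LYP-D3(BJ)/def2-SVP in the gas phase on path 7. Path 8 has a barrier of 14.3 kcal/mol in electronic energy above the separated molecules at ωB97M-V/def2-TZVP//B3LYP-D3(BJ)/def2-SVP in the gas phase on path 8.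

Then the other double bond. For the two exo paths, the barrier in electronic energy above the separated molecules at ωB97M-V/def2-TZVP//B3LYP-D3(BJ)/def2-SVP in the gas phase on path 2, 12.7 kcal/mol, and that on path 4, 12.2 kcal/mol, are about the same. Against an endo path, the barrier in electronic energy above the separated molecules at ωB97M-V/def2-TZVP//B3LYP-D3(BJ)/def2-SVP in the gas phase on path 2, 12.7 kcal/mol, is higher than that on path 3, 8.2 kcal/mol. For the two endo paths, the barrier in electronic energy above the separated molecules at ωB97M-V/def2-TZVP//B3LYP-D3(BJ)/def2-SVP in the gas phase of path 3 and that of path 1 lie 0.4 kcal/mol apart, which counts as about the same.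

How wide is the whole spread? The eight paths span a range of 6.1 kcal/mol between the lowest and the highest value of the barrier in electronic energy above the separated molecules at ωB97M-V/def2-TZVP//B3LYP-D3(BJ)/def2-SVP in the gas phase in the series. At the top, the highest barriers in electronic energy above the separated molecules at ωB97M-V/def2-TZVP//B3LYP-D3(BJ)/def2-SVP in the gas phase in the series are about the same: 14.3 kcal/mol on path 8 and 14.3 kcal/mol on path 6.

The verdict is next. In the calculation, path 3 and path 1 lie too close to name a winner.

One number per side on the products. Path 6 comes to a reaction energy of -25.4 kcal/mol in electronic energy between the separate, relaxed molecules of the two sides at ωB97M-V/def2-TZVP//B3LYP-D3(BJ)/def2-SVP in the gas phase on path 6. Path 3 comes to a reaction energy of -28.7 kcal/mol in electronic energy between the separate, relaxed molecules of the two sides at ωB97M-V/def2-TZVP//B3LYP-D3(BJ)/def2-SVP in the gas phase on path 3.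

Does the reaction energy go along with the barrier here?

Among the eight paths, in every pair that differs in both, the lower barrier in electronic energy above the separated molecules at ωB97M-V/def2-TZVP//B3LYP-D3(BJ)/def2-SVP in the gas phase goes with the lower reaction energy between the separate, relaxed molecules of the two sides; in seven further pairs the barrier differs though the reaction energy does not.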